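Exam question: trace the step `C[C:9]#[N+:2][CH2-:1].C[C:4](C(F)F)=[CH2:7]>>C[C:9]1=[N:2][CH2:1][C@@:4](C)(C(F)F)[CH2:7]1` along its path and state its barrier.

Two bonds have to be made, C9-C7 and C1-C4, and no bond has to be broken. C7-C4 drops to a single bond. In `C[C:9]#[N+:2][CH2-:1]`, C9 carries a methyl group and a triple bond to N2, and N2 bears the positive formal charge. C1 is the methylene end with the negative formal charge. In `C[C:4](C(F)F)=[CH2:7]`, C4 carries a methyl group and a difluoromethyl group, and C7 is the methylene end of the double bond. C9 thus joins C7, and C1 joins C4. The drawn product holds a five-membered ring with one nitrogen atom. In that ring C9 keeps its methyl group and has a double bond to N2, and neither N2 nor C1 carries a formal charge. C4 is bonded to C1, C7, a methyl group and the difluoromethyl group, and C7 is a ring methylene between C4 and C9. The step drawn here, read from left to right, is a 1,3-dipolar cycloaddition of a nitrile ylide to an alkene.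

Three things stay open in the drawing: where the transition state lies, how high it stands, and how the two new bonds share out their change along the path. For the energies, unless the sentence names something else, read every energy as electronic energy at B3LYP-D3(BJ)/def2-SVP in the gas phase and every barrier as measured from the complex of the two partners. As for the bonds, the charges are IAO charges and the bond orders are of Wiberg's kind, in the IAO basis.

Take the two pairs of atoms, C9 with C7 and C1 with C4. 25% of the way along the stretch of the path in which the bonds change, the electronic energy at B3LYP-D3(BJ)/def2-SVP in the gas phase lies 6.4 kcal/mol above the complex of the two partners; C9-C7 measures 2.58 Å (bond order 0.13), C1-C4 measures 2.81 Å (0.09).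

Where does the transition state lie? The transition state is reached at 41% of the stretch of the path in which the bonds change. How far have the bond changes come there? Judged by how far the bond changes have come at the transition state, 22% on average (under 40% early, over 60% late), the transition state is early; the per cent of the stretch says where it lies on the way, which is another measure. Which of the two new bonds has come further at that point? C9-C7 and C1-C4 are about equally far along at the transition state. How high is the transition state? The calculation finds a barrier that comes to 7.6 kcal/mol above the complex of the two partners, in electronic energy at B3LYP-D3(BJ)/def2-SVP in the gas phase, alongside a barrier that comes to 9.2 kcal/mol above the complex of the two partners, in electronic energy at ωB97M-V/def2-TZVP//B3LYP-D3(BJ)/def2-SVP in the gas phase.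

The path runs in one stage. Do C9-C7 and C1-C4 change side by side, or one after the other? Along the path C9-C7 and C1-C4 change together. Where does each of them reach the midpoint of its change? C9-C7 reaches half of its change at 58% of the stretch of the path in which the bonds change, and C1-C4 reaches half of its change at 61% of that stretch.

The same four atoms, C9, C7, C1 and C4, come up once more at the next point. 99% of the way along the stretch of the path in which the bonds change, the electronic energy at B3LYP-D3(BJ)/def2-SVP in the gas phase lies 49.3 kcal/mol below the complex of the two partners; C9-C7 measures 1.66 Å (bond order 0.95), C1-C4 measures 1.72 Å (0.90).

The path goes on beyond the point at 99% of that stretch: the energy there is still 17.8 kcal/mol above the minimum at the product end of the path. The calculation gives a reaction energy of -67.1 kcal/mol between the minima at the two ends of the path, in electronic energy at B3LYP-D3(BJ)/def2-SVP in the gas phase. For steps of this kind the more reliable ωB97M-V/def2-TZVP puts the reaction energy about 8 kcal/mol lower than B3LYP-D3(BJ)/def2-SVP does, which would make it about -75 kcal/mol for this step.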